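`[BH3-:6][NH3+:3].C[C:7](CC(F)F)=[O:1]>>[BH2:6][NH2:3].C[C@H:7](CC(F)F)[OH:1]`

`[BH3-:6][NH3+:3].COC(=O)OC[C:7](C)=[O:1]>>[BH2:6][NH2:3].COC(=O)OC[C@@H:7](C)[OH:1]`

The two reactions shown share their class: either one, taken from left to right as drawn, is a transfer of two hydrogens from an amine borane to a carbonyl group.

One change separates the two: the difluoromethyl member, drawn first, has a difluoromethyl group where the methoxycarbonyloxy member, drawn second, has a methoxycarbonyloxy group. Left-hand side of each: the amine borane and a ketone. In the amine borane, N3 is bonded to B6, H3 sits on N3 and H6 on B6, with a formal plus charge on N3 and a formal minus charge on B6. In the ketone, C7 is double-bonded to O1 and also carries a methyl group and a methylene carbon. Right-hand side of each: an alcohol and an uncharged molecule made of B6 and N3, with two hydrogens left on each of these atoms. Two bonds are new on the right, H3-O1 and H6-C7. Two are gone, H3-N3 and B6-H6. C7-O1 drops to a single bond. C7 is a stereocentre in the alcohol, drawn as one configuration. Now the changed group. It is on none of these atoms, but on a neighbour of C7: on both sides it hangs on the methylene carbon, through its carbon in the difluoromethyl member and through its oxygen in the methoxycarbonyloxy member. That attaching atom lies two bonds from C7.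

Gas phase and electronic energy are common to the four reaction energies; the same structures, those optimised at B3LYP-D3(BJ)/def2-SVP, are used at both levels; lower means more negative or less positive, and a lower member is named only where the two differ by more than 1.0 kcal/mol; one definition serves both members: right-hand side less left-hand side, taken between the separate, relaxed molecules of the two sides. For the reaction energy at B3LYP-D3(BJ)/def2-SVP the calculation returns -20.1 kcal/mol for the difluoromethyl member and -22.1 kcal/mol for the methoxycarbonyloxy member: the methoxycarbonyloxy member is lower in reaction energy by 2.0 kcal/mol. The reaction energies at ωB97M-V/def2-TZVP are -21.8 kcal/mol (the difluoromethyl member) and -22.9 kcal/mol (the methoxycarbonyloxy member): the methoxycarbonyloxy member is lower in reaction energy by 1.1 kcal/mol. Run the methoxycarbonyloxy member's reaction forwards and the difluoromethyl member's backwards, on paper: the energy of that exchange is the methoxycarbonyloxy member's reaction energy less the difluoromethyl member's. From B3LYP-D3(BJ)/def2-SVP to ωB97M-V/def2-TZVP, -1.7 kcal/mol is the shift of the difluoromethyl member's reaction energy and -0.8 kcal/mol that of the methoxycarbonyloxy member's; that takes the difference from -2.0 kcal/mol to -1.1 kcal/mol: a change of 0.9 kcal/mol. For 271 pairs from 249 reactions of the class, one reaction energy shifts by 1.7 kcal/mol and a pair's difference by 0.5 kcal/mol (median sizes); in eight pairs out of ten the difference changes by 1.3 kcal/mol at most; a lower member can be named at B3LYP-D3(BJ)/def2-SVP in 198 pairs: at ωB97M-V/def2-TZVP the same member is lower in 183, the other in none, and the call is too close in 15; that count includes this pair. On a further pair from this class, estimate the difference at ωB97M-V/def2-TZVP by the one at B3LYP-D3(BJ)/def2-SVP; eight times out of ten the two lie within 1.3 kcal/mol; the ranking is kept in 183 of 198 ranked pairs; one reaction energy alone shifts by 1.7 kcal/mol in the median, at least double the 0.5 kcal/mol of a difference; the counts compare one setting with the other and give no verdict on either level. For this pair the rule is off by 0.9 kcal/mol, a miss within the 1.3 kcal/mol that covers eight pairs in ten; the methoxycarbonyloxy member stays the lower member, at B3LYP-D3(BJ)/def2-SVP and at ωB97M-V/def2-TZVP.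

How often such an estimate holds was counted on some computed cases of the class; for further cases it may hold less often.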